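The methyl member is drawn as `C[C@H:8]1[CH:3]=[CH:6][CH2:4][N:2]=[N:7]1>>C/[CH:8]=[CH:3]\[CH:6]=[CH2:4].[N:2]#[N:7]`, and the 4-bromophenyl member as `Brc1ccc([C@H:8]2[CH:3]=[CH:6][CH2:4][N:2]=[N:7]2)cc1>>Brc1ccc(/[CH:8]=[CH:3]\[CH:6]=[CH2:4])cc1.[N:2]#[N:7]`.

The two reactions shown share their class: either one, taken from left to right as drawn, is a retro-Diels-Alder loss of dinitrogen from a 3,6-dihydropyridazine to a diene.

The one change between the two structures is the group on C8: a methyl group in the methyl member, a 4-bromophenyl group in the 4-bromophenyl member. On the left-hand side of each reaction stands a single molecule, a six-membered ring of C8, C3, C6, C4, N2 and N7. On the right-hand side stand two molecules: an open chain of four carbons, C8, C3, C6 and C4, and dinitrogen, made of N2 and N7. Both reactions change the same bonds. C8-N7 breaks and C4-N2 breaks, which opens the ring at two places. C8-C3 rises to a double bond, C6-C4 rises to a double bond, and C3-C6 drops to a single bond. N2-N7, double in the ring, rises to a triple bond. The changed group sits directly on C8, an atom whose bonds change, on both sides. On the left, C8 is the ring carbon that carries it beside N7; on the right, C8 is one end of the diene, and C4, at the other end, is a methylene end.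

For both members the reaction energy is taken between the separate, relaxed molecules of the two sides, right-hand side less left-hand side; the structures of reactants and products were optimised once, in the gas phase, and both media use them; what is compared throughout is the electronic reaction energy at B3LYP-D3(BJ)/def2-SVP; two reaction energies within 1.0 kcal/mol of each other are too close to call; otherwise the more negative one is named as the lower.

For the reaction energy in the gas phase the calculation returns -33.0 kcal/mol for the methyl member and -35.0 kcal/mol for the 4-bromophenyl member: a difference of 2.0 kcal/mol, and the 4-bromophenyl member lies lower.

The methyl member's reaction energy in a conductor-like polarizable continuum model of acetonitrile amounts to -29.7 kcal/mol, the 4-bromophenyl member's to -32.2 kcal/mol; the two differ by 2.5 kcal/mol, with the 4-bromophenyl member the lower.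

The difference, the 4-bromophenyl member's reaction energy less the methyl member's, is itself a reaction energy: that of a formal exchange, the 4-bromophenyl member's reaction run forwards and the methyl member's run backwards.

The methyl member's reaction energy shifts by +3.3 kcal/mol between the gas phase and the conductor-like model of acetonitrile; the 4-bromophenyl member's shifts by +2.8 kcal/mol; the difference between the two changes by 0.5 kcal/mol, from -2.0 kcal/mol to -2.5 kcal/mol.

For this class the count runs over 315 pairs, which draw on 253 reactions: a pair's difference changes by a median of 0.4 kcal/mol, against 3.2 kcal/mol for a reaction energy alone, both as sizes; in eight pairs out of ten the change is 0.8 kcal/mol or less; a lower member can be named in the gas phase in 240 pairs: in the conductor-like model of acetonitrile the same member is lower in 221, the other in 1, and the call is too close in 18; this pair was itself counted.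

For one more pair from the class, the difference in the gas phase serves as the estimate in the conductor-like model of acetonitrile, to within 0.8 kcal/mol eight times out of ten; the ranking is kept in 221 of 240 ranked pairs; for a single reaction energy the median shift is 3.2 kcal/mol, two times the difference's 0.4 kcal/mol or more; the 0.8 kcal/mol reflects how the differences scatter, not how accurate the continuum model is.

This pair: a change of 0.5 kcal/mol in the difference, within the 0.8 kcal/mol that covers eight pairs in ten; the 4-bromophenyl member stays the lower member, in the gas phase and in the conductor-like model of acetonitrile.

How often such an estimate holds was counted on some computed cases of the class; for further cases it may hold less often.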